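The bonds to be broken can be read from the reaction as drawn, `CCC(=O)[C:6]1=[C:5](C(F)(F)F)[N:2](C)[C:3](=[O:7])[C:8]1=O>>CCC(=O)[C:6](/[C:5](C(F)(F)F)=[N:2]/C)=[C:8]=O.[C-:3]#[O+:7]`: N2-C3 and C3-C8. Two bonds break in this step, and none forms between atoms that were apart in the reactant. The reactant, `CCC(=O)[C:6]1=[C:5](C(F)(F)F)[N:2](C)[C:3](=[O:7])[C:8]1=O`, is one molecule built on a five-membered ring. Going round that ring, the atoms are N2, C3, C8, C6 and C5. As drawn, from left to right, this step is a loss of carbon monoxide from a pyrrole-2,3-dione to an imidoylketene.

Each ring atom carries something of its own. C3 is a carbonyl carbon bonded to N2, and its oxygen is O7. C8, the neighbour of C3, is the other carbonyl carbon of the ring, and its oxygen bears no label. C6 and C5 are joined by the carbon-carbon double bond of the ring. N2 bears a methyl group, C5 bears the trifluoromethyl group, and C6 bears the propanoyl group, whose ketone carbonyl is drawn alike on both sides of the reaction.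

Cutting N2-C3 and C3-C8 takes C3 out of the ring with O7 still attached. That pair is the small product, `[C-:3]#[O+:7]`, drawn with a formal negative charge on C3 and a formal positive charge on O7. C3-O7 is a double bond in the reactant and a triple bond in this product. The atoms N2, C5, C6 and C8 stay in one open chain, the large product `CCC(=O)[C:6](/[C:5](C(F)(F)F)=[N:2]/C)=[C:8]=O`. In that chain N2-C5 rises to a double bond, which gives an imine carbon at C5 and an imine nitrogen at N2. The methyl group stays on N2 and the trifluoromethyl group stays on C5. C6-C5 drops to a single bond. C8-C6 rises to a double bond, and C8 with its oxygen forms the ketene end of the chain. C6 now stands between three carbons: the ketene carbon C8, the imine carbon C5 and the carbonyl carbon of the propanoyl group. One ring has become a chain and a diatomic molecule. How far have N2-C3 and C3-C8 come at the saddle point between these two ends?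

At B3LYP-D3(BJ)/def2-SVP in the gas phase: electronic energies, counted from the minimum at the reactant end of the path; a bond's progress is the share made of its change in Wiberg bond order between the path's two ends. This step's barrier is 43.9 kcal/mol and its reaction energy +33.0 kcal/mol. The saddle point in numbers: N2-C3 2.13 Å (bond order 0.28) and C3-C8 2.15 Å (bond order 0.31). At the saddle point the two breaking bonds have come 70% of their way on the mean; its class, 227 steps computed alike, has a median of 74%, with eight of ten from 71% to 77%: this step lies at the lower edge of that span, within a point of its end. Cut in two at their median reaction energy, +38.0 kcal/mol, these steps part so: the less uphill half has its saddle points at a median of 73%, the other half at 76%: in this class the bonds have come less far at the saddle points of the less uphill steps; this step is of the less uphill half. Three classes, computed alike and ordered by their median reaction energies, each with that median and, behind it, the median of how far the bonds have come at its saddle points: a 1,3-dipolar cycloaddition of a nitrile ylide to an alkyne, 207 steps: -86.8 kcal/mol, 19%; a [2+2] cycloaddition of two ketenes to a 4-alkylidene beta-lactone (the diketene type), 119 steps: -30.8 kcal/mol, 33%; this step's class, 227 steps: +38.0 kcal/mol, 74%. On a next step of this step's class allow for 3 points to either side of the class's median: eight of ten or more of its steps lie within that; less far the less uphill that next step is. With the geometries unchanged, a better level, ωB97M-V/def2-TZVP, gives this step a reaction energy of +23.2 kcal/mol. At ωB97M-V/def2-TZVP the median reaction energy for this step's class would be about +29 kcal/mol in place of +38.0 kcal/mol.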